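Look at what sits on the reacting atoms in the step as drawn: `c1c(CNC(=O)Nc2sc3cc(ccc3n2)C([CH:1]=[CH2:3])=O)ccc(OC)c1.C[CH:5]C>>O(C)c1ccc(cc1)CNC(Nc1sc2c(n1)ccc(C(=O)[CH:1][CH2:3][CH:5](C)C)c2)=O`. C3 is the methylene end of the alkene, and it carries two hydrogens and C1. C1 carries one hydrogen and the carbonyl carbon, and that carbonyl carbon is joined to the six-membered ring of a fused ring system. What about the partner? C5 is the radical carbon of the isopropyl radical, and it holds two methyl groups and one hydrogen. The drawing shows an attack of a carbon radical at the methylene carbon of an alkene that bears a carbonyl group.

Which bonds change? You can read that off the drawing: C3-C5 is the new bond, and C3-C1 turns into a single bond. Nothing breaks as drawn. In the product C1 is the radical carbon, next to the carbonyl group, and C5 has four bonds.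

How long is C3-C1 in the alkene? The computation finds C3-C1 measuring 1.33 Å at the reactant end of the path. And how do C3-C5 and C3-C1 look at the saddle point? The computed structure has C3-C5 measuring 2.36 Å in the transition structure and a C3-C1 distance of 1.35 Å in the transition structure. Set beside those, you have a C3-C5 separation of 1.55 Å in the path's last minimum and a C3-C1 distance of 1.48 Å in the path's last minimum.

Now turn to the energy, where the zero is the complex of the two partners, in gas-phase electronic energy. Both geometries and energies are those of OrbMol v2, which is a neural network potential. How high does the barrier lie? This step has a barrier of 3.0 kcal/mol. And the energy balance? The calculation arrives at a reaction energy that comes to -28.5 kcal/mol between the path's two minima. One conformer and arrangement of the partners was followed, and a lower one is not ruled out. The potential aims to copy ωB97M-V/def2-TZVPD.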